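Which way round do these two molecules join, and does the calculation pick one orientation?

Both paths start from the same two molecules, and what differs is which end meets which. Let us take it slowly and begin with the atoms. In `Fc1ccc([C:7]#[N+:2][CH2-:9])cc1` a chain runs from C7, the carbon carrying the fluorophenyl ring, through N2 to the methylene end C9. In `C[Se][CH:4]=[CH2:5]`, C4 carries the methylselenyl group and C5 is the methylene end of the double bond. Write the two molecules down and you find exactly two ways of pairing these ends.

One pairing is drawn as `Fc1ccc([C:7]#[N+:2][CH2-:9])cc1.C[Se][CH:4]=[CH2:5]>>C[Se][C@H:4]1[CH2:9][N:2]=[C:7](c2ccc(F)cc2)[CH2:5]1`. Here C7-C5 forms and C9-C4 forms. The other pairing is drawn as `Fc1ccc([C:7]#[N+:2][CH2-:9])cc1.C[Se][CH:4]=[CH2:5]>>C[Se][C@@H:4]1[C:7](c2ccc(F)cc2)=[N:2][CH2:9][CH2:5]1`. Here C7-C4 forms and C9-C5 forms. On both paths C4-C5 drops to a single bond and C7-N2 drops from a triple to a double bond. Each product is a five-membered ring holding one nitrogen, and the two rings differ in where the selenium group stands. In `C[Se][C@H]1CN=C(c2ccc(F)cc2)C1` the carbon bearing selenium has two methylene neighbours in the ring. In `C[Se][C@H]1CCN=C1c1ccc(F)cc1` that carbon has one methylene neighbour, and its other ring neighbour is the carbon double-bonded to nitrogen.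

That leaves three things open. How do the new bonds share the work at each transition state? How high is each barrier? And what tells the two transition states apart?

Before we follow the bonds, a note on the measures: the bond orders are of Wiberg's kind, in the IAO basis and the charges are IAO charges, at B3LYP-D3(BJ)/def2-SVP. Take the C7-C5 path, and ask which of its two new bonds has come further. In the calculation, C7-C5 and C9-C4 are about equally far along at the transition state of the substituted carbon at unsubstituted carbon path. Put the same question to the C7-C4 path, and C9-C5 and C7-C4 are about equally far along at the transition state of the substituted carbon at substituted carbon path. Where along the way do these saddle points stand? Here the transition state is early in both paths.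

Now for the heights, and here is the convention for what comes next: the setting, unless another is named: electronic energy, ωB97M-V/def2-TZVP//B3LYP-D3(BJ)/def2-SVP, the gas phase, with a barrier measured from the separated molecules. Set side by side, the barrier in electronic energy above the separated molecules at ωB97M-V/def2-TZVP//B3LYP-D3(BJ)/def2-SVP in the gas phase on the substituted carbon at substituted carbon path, 7.9 kcal/mol, and that on the substituted carbon at unsubstituted carbon path, 7.3 kcal/mol, are about the same. Put as a gap, the barrier in electronic energy above the separated molecules at ωB97M-V/def2-TZVP//B3LYP-D3(BJ)/def2-SVP in the gas phase of the substituted carbon at unsubstituted carbon path and that of the substituted carbon at substituted carbon path lie 0.6 kcal/mol apart, which counts as about the same. Does either orientation come out ahead, then? The substituted carbon at unsubstituted carbon path and the substituted carbon at substituted carbon path lie too close to name a winner.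

Now to the third question, and the two saddle points themselves. The two paths are about the same in the mean share of their change in bond order that the two forming bonds have made, the charge on C9 and the synchronicity, all at the transition state. That leaves the charges on the atoms that meet, and C7 is the one to start with. The optimised structures tell us that the charge on C7 at the transition state of the substituted carbon at unsubstituted carbon path, 0.02 e, is more negative than that at the transition state of the substituted carbon at substituted carbon path, 0.06 e. What about the two carbons of the old double bond? The C7-C5 transition state shows -0.31 e on C4 at the transition state of the substituted carbon at unsubstituted carbon path beside -0.29 e on C5. Its rival shows -0.28 e on C4 at the transition state of the substituted carbon at substituted carbon path beside -0.33 e on C5.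

And the two rings, once they are closed? Computed from the separate molecules, the reaction energy in electronic energy between the separate, relaxed molecules of the two sides at ωB97M-V/def2-TZVP//B3LYP-D3(BJ)/def2-SVP in the gas phase on the substituted carbon at substituted carbon path, -78.7 kcal/mol, and that on the substituted carbon at unsubstituted carbon path, -78.6 kcal/mol, are about the same. One more pair of barriers belongs beside the ones you have seen: the barrier in electronic energy above the separated molecules at B3LYP-D3(BJ)/def2-SVP in the gas phase on the substituted carbon at substituted carbon path, 4.6 kcal/mol, and that on the substituted carbon at unsubstituted carbon path, 4.4 kcal/mol, are about the same.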